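`CC[C:5](/[CH:2]=[N:9]/c1ccc([N+](=O)[O-])cc1)=[N+:3]=[N-:4]`

Trace the step drawn below from its reactant to its product, and state where the transition state lies and how high the barrier stands.

The answer starts from the groups around the reacting atoms. In the reactant, C5 carries an ethyl group and a diazo group, with N3 as the inner nitrogen, formally positive, and N4 as the terminal nitrogen, formally negative. C5 is also bonded to C2, a carbon with one hydrogen, and C2 is joined by a double bond to the imine nitrogen N9. N9 in turn bears a para-nitrophenyl group, with the nitro group at the position of the benzene ring opposite N9.

Drawn as a reaction, the step is `CC[C:5](/[CH:2]=[N:9]/c1ccc([N+](=O)[O-])cc1)=[N+:3]=[N-:4]>>CC[c:5]1[cH:2][n:9](-c2ccc([N+](=O)[O-])cc2)[n:4][n:3]1`. The step drawn here, read from left to right, is a ring closure of an alpha-diazoimine to a 1,2,3-triazole.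

The product holds a five-membered ring of three nitrogen atoms and two carbon atoms. That ring runs from N9 through N4 and N3 to C5, then on to C2 and back to N9. C5 still carries the ethyl group, C2 still carries its hydrogen, and N9 still carries the para-nitrophenyl group. Neither the ethyl group nor the aryl group holds a bond that changes as drawn. The formal charges on N3 and N4 are gone in the product as drawn.

Two sites of the reactant must meet, the terminal nitrogen N4 and the imine nitrogen N9. N9-N4 is the new bond, and it closes the ring. C2-C5 gains double-bond character, and N9-C2 and C5-N3 each drop to a single bond.

Energies are the next matter, and they need a stated setting. The setting, unless another is named: electronic energy, B3LYP-D3(BJ)/def2-SVP, the gas phase, with a barrier measured from the minimum at the reactant end of the path. The charges are IAO charges and the bond orders are of Wiberg's kind, in the IAO basis.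

The pair to watch along the path is N9 and N4. The point at 25% of the stretch of the path in which the bonds change has an electronic energy at B3LYP-D3(BJ)/def2-SVP in the gas phase of 7.1 kcal/mol above the minimum at the reactant end of the path, with 2.33 Å for N9-N4 (bond order 0.26).

Where does the transition state lie? The transition state comes at 30% of the stretch of the path in which the bonds change.

How high does the barrier stand? The calculation gives a barrier of 7.2 kcal/mol at B3LYP-D3(BJ)/def2-SVP in the gas phase, in electronic energy, above the minimum at the reactant end of the path. Beside it stands a barrier of 9.4 kcal/mol at ωB97M-V/def2-TZVP//B3LYP-D3(BJ)/def2-SVP in the gas phase, in electronic energy, above the minimum at the reactant end of the path.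

How far has N9-N4 come at the transition state? At the transition state the forming bond stands at 20% of its change in bond order; under 40% counts as early and over 60% as late, so it is early; the per cent of the stretch measures something else, the place on the way. The path runs in one stage.

Then the same pair, N9 and N4, comes up once again. The point at 50% of the stretch of the path in which the bonds change has an electronic energy at B3LYP-D3(BJ)/def2-SVP in the gas phase of 6.3 kcal/mol above the minimum at the reactant end of the path, with 2.04 Å for N9-N4 (bond order 0.49). From the point at 50% of that stretch the energy has 24.6 kcal/mol yet to fall to the minimum at the product end of the path. The step has a -18.3 kcal/mol reaction energy at B3LYP-D3(BJ)/def2-SVP in the gas phase, in electronic energy, between the minima at the two ends of the path.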